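`c1ccc([C:9]2=[N:2][C@H:1](c3ccoc3)[CH2:6]2)cc1`

The reactant has a four-membered ring that holds three carbons and one nitrogen, with one double bond inside the ring. C9 bears a phenyl group and is doubly bonded to N2. C1, on the other side of N2, bears a furan ring and one hydrogen. C6 is a methylene group bonded to both C9 and C1, and it carries no other substituent. N2 has no hydrogen and no substituent. So the two ring substituents stand on the atoms next to N2, and the methylene group closes the ring between them. C1 is the one stereocentre of the drawn reactant.

The reaction as drawn is `c1ccc([C:9]2=[N:2][C@H:1](c3ccoc3)[CH2:6]2)cc1>>c1ccc([C:9](/[N:2]=[CH:1]/c2ccoc2)=[CH2:6])cc1`. As drawn, from left to right, this step is a four-electron ring opening of a 1-azetine.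

One bond breaks as drawn: C6-C1. In the drawn product, C6-C9 rises to a double bond, N2-C1 rises to a double bond, and C9-N2 drops to a single bond. The phenyl group stays on C9, the furan ring stays on C1, and C6 keeps both of its hydrogens. The product is an open chain with N2 between C9 and C1, it has no stereocentre, and its N2-C1 double bond is drawn with a defined geometry.

The drawings leave the energies of this change open. For the path, what follows is electronic energy at B3LYP-D3(BJ)/def2-SVP in the gas phase wherever nothing else is named, with each barrier counted from the minimum at the reactant end of the path. The bond orders are of Wiberg's kind, in the IAO basis. Along the path the bonds change in one stage.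

The bond to look at on the climb is C6-C1. 26% into the stretch of the path in which the bonds change, the electronic energy at B3LYP-D3(BJ)/def2-SVP in the gas phase stands at 25.0 kcal/mol above the minimum at the reactant end of the path; C6-C1 is 2.00 Å long (bond order 0.71).

Where does the transition state lie? The transition state comes at 37% of the stretch of the path in which the bonds change. Judged by how far the bond changes have come, the transition state is central.

How high does the saddle point stand? The calculation gives a barrier in electronic energy above the minimum at the reactant end of the path at B3LYP-D3(BJ)/def2-SVP in the gas phase that comes to 27.1 kcal/mol. Beside that value stands a barrier in electronic energy above the minimum at the reactant end of the path at ωB97M-V/def2-TZVP//B3LYP-D3(BJ)/def2-SVP in the gas phase that comes to 31.3 kcal/mol.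

At what point of the path is C6-C1 half changed? C6-C1 is half changed at 39% of the stretch of the path in which the bonds change.

Past the saddle point, the atoms to look at again are C6 and C1. 74% into the stretch of the path in which the bonds change, the electronic energy at B3LYP-D3(BJ)/def2-SVP in the gas phase stands at 13.9 kcal/mol above the minimum at the reactant end of the path; C6-C1 is 2.43 Å long (bond order 0.15). At 74% of that stretch the path is not yet at its end: the energy there lies 21.4 kcal/mol above the minimum at the product end of the path. The calculation assigns the step a reaction energy in electronic energy between the minima at the two ends of the path at B3LYP-D3(BJ)/def2-SVP in the gas phase that comes to -7.5 kcal/mol.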